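`N[N:4]([CH:7]=O)/[CH:5]=[CH:3]\O`

An amino group and a formyl group sit on N4, a hydroxyl group sits on C3, and the double bond C5-C3 is attached to N4 through C5, in the step `N[N:4]([CH:7]=O)/[CH:5]=[CH:3]\O>>N/[N:4]=[CH:5]/[CH:3](O)[CH:7]=O`. Steps of two public data sets, computed anew, with the same pattern of forming, breaking and order-changing bonds between the same elements make up its class. The reactant has a nitrogen atom, N4, with three neighbours: the amino nitrogen, the formyl carbon C7 and the alkene carbon C5. C5 and C3 each carry one hydrogen, and the hydroxyl group on C3 makes this two-carbon unit an enol, bonded to N4 at its other carbon, C5. C7 carries one hydrogen and a doubly bonded oxygen. C7 and C3 share no bond in the reactant, and the shortest route between them runs through N4 and C5. The formyl group is the unit that changes its place: the N4-C7 bond breaks and the new bond C7-C3 forms, with the hydrogen and the oxygen of C7 staying on it. N4-C5 rises to a double bond, and C5-C3 drops to a single bond. At the saddle point the reacting atoms N4, C5, C3 and C7 form a ring of four atoms. No bond to the amino group or to the hydroxyl group is among those that change, and no hydrogen changes its atom in this step. New in the product are the double bond N4-C5 and the single bond C7-C3: N4 now bears only the amino group and C5, and C3 has four single bonds, to its hydrogen, the hydroxyl group, C5 and the formyl group. Gas phase, electronic energies, barriers from the minimum at the reactant end of the path; the geometries come from B3LYP-D3(BJ)/def2-SVP. From B3LYP/def2-SVP to B3LYP-D3(BJ)/def2-SVP this step's barrier goes from 52.2 kcal/mol to 52.3 kcal/mol: by +0.1 kcal/mol. Over 196 steps of the class, computed alike, that change has a median of -0.1 kcal/mol; its middle eight tenths run from -1.3 kcal/mol to +0.7 kcal/mol: this step lies inside that span. A small median move, -0.1 kcal/mol: what counts on a next step of this class computed alike is the allowance, 1.2 kcal/mol around the barrier at B3LYP/def2-SVP with the median added: it held in eight of ten or more of these steps. On this step itself 52.2 kcal/mol with the median added gives 52.1 kcal/mol, 0.2 kcal/mol from the 52.3 kcal/mol at B3LYP-D3(BJ)/def2-SVP: within that allowance; without the median added the miss is 0.1 kcal/mol; this step is itself among the 196 steps counted.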